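`CCC(=O)/[CH:5]=[CH:1]/[CH2:8][CH2:6]/[CH:9]=[CH:4]/C`

Notes to self on the bonds in this step: C4-C5 forms and C6-C8 breaks, and nothing else changes partners. The starting material is `CCC(=O)/[CH:5]=[CH:1]/[CH2:8][CH2:6]/[CH:9]=[CH:4]/C`, the product `CCC(=O)[C@H:5]([C@H:4](C)[CH:9]=[CH2:6])[CH:1]=[CH2:8]`.

Reading the labels along the chain: C5 carries the ketone group and is doubly bonded to C1. C1 is joined to the methylene C8, C8 to the methylene C6, C6 to C9, and C9 is doubly bonded to C4, which carries a methyl group. So the six labelled carbons form one continuous chain with a double bond at each end and the C6-C8 single bond in the middle. When the two chain ends C4 and C5 join, the middle link is given up. The remaining four bonds swap their character in the drawing. C9-C6 rises to a double bond, and C8-C1 rises to a double bond. C4-C9 drops to a single bond, and C1-C5 drops to a single bond. In the product C4 and C5 are both stereocentres, each bearing a vinyl group.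

At the saddle point the reacting atoms form a ring of six atoms, in a boat shape, with the ketone's carbonyl group s-trans to the reacting C1-C5 double bond. The saddle point and the minima on both sides were optimised at B3LYP-D3(BJ)/def2-SVP in the gas phase; every other level here is a single point on those structures.

Questions to keep open while reading on. How high is the barrier at the level of the geometries? What do the other three levels give for it? What does each give for the reaction energy? By how much does each differ from the geometry's own level?

A convention before any energy: unless something else is named, an energy here is an electronic energy at B3LYP-D3(BJ)/def2-SVP in the gas phase, and a barrier is counted from the reactant at its lowest located minimum.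

For the barriers, the barrier in electronic energy above the reactant at its lowest located minimum in the gas phase, always with the saddle point and the minima on both sides as optimised at B3LYP-D3(BJ)/def2-SVP, comes to 38.3 kcal/mol at B3LYP-D3(BJ)/def2-SVP, 44.4 kcal/mol at B3LYP/def2-SVP, 45.5 kcal/mol at M06-2X/6-31G(d) and 42.9 kcal/mol at PBE0-D3(BJ)/def2-SVP.

Now the reaction energies, in the same order of levels. The geometry's own level yields a 5.9 kcal/mol reaction energy in electronic energy between the separate, relaxed molecules of the two sides at B3LYP-D3(BJ)/def2-SVP in the gas phase. With the dispersion term left out I have a 9.6 kcal/mol reaction energy in electronic energy between the separate, relaxed molecules of the two sides at B3LYP/def2-SVP//B3LYP-D3(BJ)/def2-SVP in the gas phase. Next comes a 4.6 kcal/mol reaction energy in electronic energy between the separate, relaxed molecules of the two sides at M06-2X/6-31G(d)//B3LYP-D3(BJ)/def2-SVP in the gas phase. The fourth entry is a 6.2 kcal/mol reaction energy in electronic energy between the separate, relaxed molecules of the two sides at PBE0-D3(BJ)/def2-SVP//B3LYP-D3(BJ)/def2-SVP in the gas phase.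

Then the shifts of the barrier against the geometry's own level. On the dispersion term: at B3LYP-D3(BJ)/def2-SVP, in electronic energy, the D3(BJ) dispersion term lowers the barrier, counted from the reactant at its lowest located minimum, by 6.1 kcal/mol. For the next level, set against B3LYP-D3(BJ)/def2-SVP, M06-2X/6-31G(d)//B3LYP-D3(BJ)/def2-SVP raises the barrier, counted from the reactant at its lowest located minimum, by 7.1 kcal/mol, both in electronic energy in the gas phase. And for the remaining one, set against B3LYP-D3(BJ)/def2-SVP, PBE0-D3(BJ)/def2-SVP//B3LYP-D3(BJ)/def2-SVP raises the barrier, counted from the reactant at its lowest located minimum, by 4.6 kcal/mol, both in electronic energy in the gas phase.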